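At first sight of `c1cnc2c(cnc([c:4]2[O-:8])-c2n(nc(n2)Cc2ccc(F)cc2)C)c1.c1c(ccc(c1)F)[CH2:2][Br:1]>>c1nc(-c2nc(Cc3ccc(F)cc3)nn2C)[c:4](c2ncccc21)[O:8][CH2:2]c1ccc(cc1)F.[Br-:1]`, the forecaster thought of O8 as a weak nucleophile for an oxyanion. What happens here is a displacement of halide from an alkyl halide by an aryloxide.

Let us read the drawing slowly, here at the board. The substrate carries its negative charge on O8, and O8 is bonded to the ring carbon C4. C4 belongs to a fused pair of six-membered rings with two ring nitrogens. The neighbouring ring carbon bears a triazole, a five-membered ring with three nitrogens, and that triazole carries a methyl group and a fluorobenzyl group. In the other partner, C2 is a methylene carbon between a fluorinated benzene ring and Br1. Across the arrow, O8-C2 forms and C2-Br1 breaks.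

The forecaster reasoned that the charge on O8 would spread into the ring. It reasoned that the two ring nitrogens and the triazole would help that spreading, and it concluded that O8 should be much less basic than a simple aryloxide. The forecaster expected this weakness to raise the barrier. Contacts between benzylic hydrogens and the oxygen should also be partly given up at the transition state, and that loss should add to the barrier too. Against this, the forecaster expected the benzylic position to stabilise the transition state, and it judged bromide an excellent leaving group. The forecaster reasoned that a weak nucleophile and a moderately exothermic step would stretch C2-Br1 and would leave O8-C2 short of a finished ether bond.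

Let us turn to the calculation. Behind geometries and energies stands OrbMol v2, which is a neural network potential. The measure is gas-phase electronic energy, from the complex of both partners, where nothing else is named.

How high is the step? The climb comes out as a 17.4 kcal/mol barrier. The blind forecast of 13.0 kcal/mol for the barrier was 4.4 kcal/mol too low. The path began from a single initial conformer.

Now we look at the transition state itself. Wiberg bond orders and charges are those of GFN2-xTB. Take the three atoms O8, C2 and Br1: the computed structure shows O8-C2-Br1 at 169° at the saddle point. Between ring and oxygen we read a bond order of 1.33 for C4-O8 at the saddle. The two bonds marked on the board carry a bond order of 0.34 for O8-C2 and a bond order of 0.42 for C2-Br1.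

What of the two partners? The substrate has given up charge at the transition state, and the fluorobenzyl bromide has taken up charge at the transition state.

That leaves the distances. On the bromide side we find a C2-Br1 distance of 1.96 Å at the path's start and C2-Br1 at 2.54 Å at the saddle. The guess of 2.36 Å for C2-Br1 lay 0.18 Å too short. The oxygen side shows O8-C2 measuring 1.46 Å at the product end and O8-C2 at 1.98 Å at the transition state. The forecast of 2.00 Å for O8-C2 came out 0.02 Å too long. The potential aims to copy ωB97M-V with def2-TZVPD.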